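Which groups sit on the reacting atoms? Take the reaction as drawn, `Clc1ccc(/[CH:3]=[S+:1]/[O-:6])cc1.Br[C:8]#[CH:5]>>Clc1ccc([C@@H:3]2[S:1][O:6][CH:5]=[C:8]2Br)cc1`, and you find a hydrogen and a phenyl ring with chlorine in its para position on C3, with S1 next to C3 and O6 on S1; the alkyne carries bromine on C8 and hydrogen on C5.

As drawn, from left to right, this step is a 1,3-dipolar cycloaddition of a sulfine (a thiocarbonyl oxide) to an alkyne.

This sulfine has two forms, and this step starts from the one with the larger group on carbon across from the oxygen; its barrier and reaction energy count from that form alone.

What has to change between the two ends? Two new bonds form, C3-C8 and O6-C5. The carbon with the aryl ring becomes the neighbour of the carbon with the bromine, and O6 ends up on the carbon with the hydrogen. The C3-S1 double bond drops to a single bond, and the C8-C5 triple bond becomes a double bond. And the formal charges? The positive charge on S1 and the negative charge on O6 are gone in the product, which is drawn with none. You can count the product ring for yourself: it has five atoms, C3, S1, O6, C5 and C8. C3 now bears four different groups, and the drawing gives it one definite configuration.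

The structures are the gas-phase ones throughout, and a solvent model is laid on them in single-point calculations; barriers are heights above the separated molecules; one level serves throughout, B3LYP-D3(BJ)/def2-SVP, and the energies are electronic.

This step's barrier stands at 8.8 kcal/mol in the gas phase and at 10.4 kcal/mol in a conductor-like polarizable continuum model of toluene, and the shift is +1.6 kcal/mol.

Looking at all 695 counted steps of this class, the shift of the barrier has +1.7 kcal/mol as its median and +0.9 kcal/mol to +2.3 kcal/mol as the span of eight in ten; this step belongs to those counted and lies within that span.

For a further step that belongs to this class, its barrier in the gas phase plus 1.7 kcal/mol stands for the one in the conductor-like model of toluene; the margin on that is 0.8 kcal/mol, the span's greatest distance from the median; the margin takes up the spread of the shift: how near a continuum model comes to a real solvent is another matter.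

Taking this step as the case, 8.8 kcal/mol plus 1.7 kcal/mol is 10.5 kcal/mol; in the conductor-like model of toluene the calculation finds 10.4 kcal/mol, and that leaves 0.1 kcal/mol, inside the margin; the barrier in the gas phase, left as it is, lies 1.6 kcal/mol from the value computed in the conductor-like model of toluene. Oxidised sulfur needs a larger basis than def2-SVP. This step's gas-phase barrier is better taken from ωB97M-V/def2-TZVP, which on the same geometries gives 18.6 kcal/mol.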